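`C[C:8](=[CH2:5])[CH-:6][N+:4](c1ccc(C#N)cc1)=[CH2:2]>>C[C:8]1=[CH:6][N:4](c2ccc(C#N)cc2)[CH2:2][CH2:5]1`

`COc1ccc([N+:4]([CH-:6][C:8](C)=[CH2:5])=[CH2:2])cc1>>COc1ccc([N:4]2[CH:6]=[C:8](C)[CH2:5][CH2:2]2)cc1`

As drawn, from left to right, either reaction is a 1,5-electrocyclisation of a C-vinyl azomethine ylide.

The working part is the same in both: a chain of five atoms running C2, N4, C6, C8, C5, with a methyl group on C8. Reading along it, C2 is a methylene end double-bonded to N4, N4 carries the formal plus charge, C6 is a carbon with one hydrogen and the formal minus charge, and C8 is double-bonded to the other methylene end, C5. In the 4-cyanophenyl member and the 4-methoxyphenyl member alike, the two ends of the chain join: C2-C5 forms, and no bond breaks outright. N4-C2 drops to a single bond, C8-C5 drops to a single bond, and C6-C8 rises to a double bond. The one change lies in the aryl group on N4, an atom of the reacting chain. The ring carbon opposite the attachment to N4 bears a cyano group in the 4-cyanophenyl member and a methoxy group in the 4-methoxyphenyl member. That group stands further off and is bonded to no reacting atom. Each product is a neutral five-membered ring with one nitrogen. The methyl group stays on C8 and the aryl group on N4.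

The numbers compared are electronic energies at B3LYP-D3(BJ)/def2-SVP; both members' barriers are counted from the reactant at its lowest located minimum; gaps of 1.0 kcal/mol or less are left uncalled; no structure is optimised anew in the solvent model: the geometries are the gas-phase ones.

The barriers in the gas phase are 7.4 kcal/mol for the 4-cyanophenyl member and 8.4 kcal/mol for the 4-methoxyphenyl member; with 1.0 kcal/mol between the two, the barriers are too close to call.

The 4-cyanophenyl member comes to a barrier of 7.3 kcal/mol in a conductor-like polarizable continuum model of toluene, the 4-methoxyphenyl member to one of 8.5 kcal/mol; the 4-cyanophenyl member's is the lower by 1.2 kcal/mol.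

From the gas phase to the conductor-like model of toluene the 4-cyanophenyl member's barrier moves by -0.1 kcal/mol and the 4-methoxyphenyl member's by +0.1 kcal/mol; the 4-methoxyphenyl member's barrier less the 4-cyanophenyl member's makes a gap of +1.0 kcal/mol before the change and of +1.2 kcal/mol after, a move of 0.2 kcal/mol.

For the 123 pairs counted in this class, which 79 reactions make up, 0.1 kcal/mol is the median size of a barrier's move and 0.1 kcal/mol that of a gap's; eight of ten gaps move by 0.5 kcal/mol or less; where the gap is called in the gas phase, in 61 pairs, the order holds in the conductor-like model of toluene in 52, turns in none and is too close to call in 9; this pair is one of those counted.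

If a further pair of this class is in question, the gap in the gas phase stands for the gap in the conductor-like model of toluene, give or take 0.5 kcal/mol in eight cases of ten; a barrier by itself moves by 0.1 kcal/mol in the median, no further than a gap (0.1 kcal/mol); these numbers leave aside how near the continuum model comes to the truth.

This pair's gap moves by 0.2 kcal/mol, within the allowance of 0.5 kcal/mol; the order of the two is too close to call in the gas phase and called in the conductor-like model of toluene, with the 4-cyanophenyl member the lower.

How often such an estimate holds was counted on some computed cases of the class; for further cases it may hold less often.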